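`C[c:9]1[n:11][cH:7][cH:5][n:6][n:4]1.COC[C:8](C)=[CH2:2]>>COC[C@:8]1(C)[C@H:5]2[CH:7]=[N:11][C@:9](C)([N:4]=[N:6]2)[CH2:2]1`

`C[c:9]1[n:11][cH:7][cH:5][n:6][n:4]1.C[C:8](C)=[CH2:2]>>C[C@:9]12[N:11]=[CH:7][C@H:5]([N:6]=[N:4]1)[C:8](C)(C)[CH2:2]2`

Taken from left to right as drawn, each of the two reactions is a Diels-Alder reaction of an azine with an alkene or allene.

The single change between the two structures is the group on C8: a methoxymethyl group in the methoxymethyl member, a methyl group in the methyl member. On the left-hand side of each reaction stand two separate molecules: a six-membered azine ring, with the atoms C9, N11, C7, C5, N6 and N4 in that sequence and a methyl group on C9, and an alkene whose double bond joins the methylene carbon C2 to C8, which also bears a methyl group beside the varied group. On the right-hand side stands one molecule, in which three bridges of two atoms each link C5 and C9: C7 and N11, N6 and N4, C8 and C2. That molecule has two bonds that the left-hand side lacks: C9-C2 forms and C5-C8 forms. C2-C8 drops to a single bond. In the former azine ring, C9-N4, N6-C5, C9-N11 and C7-C5 drop to single bonds, while N4-N6 and N11-C7 rise to double bonds. The changed group sits directly on one of the atoms whose bonds change. On the left-hand side it stands on the alkene carbon C8; on the right-hand side it stands on the same atom, now a saturated ring carbon bonded to C5 and C2. In the methoxymethyl member a methylene carbon joins the group to C8, and the oxygen stands one atom beyond it.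

What is compared throughout is the electronic reaction energy in the gas phase; either member's reaction energy is a difference between the separate, relaxed molecules of the two sides: right-hand side less left-hand side; at neither level is a structure relaxed again: reactants and products stand as optimised at B3LYP-D3(BJ)/def2-SVP; reaction energies are ranked with their signs, the more negative being the lower, and not ranked at 1.0 kcal/mol or less apart.

At B3LYP-D3(BJ)/def2-SVP the methoxymethyl member shows a reaction energy of -14.6 kcal/mol, the methyl member one of -12.5 kcal/mol; the two differ by 2.1 kcal/mol, with the methoxymethyl member the lower.

The methoxymethyl member's reaction energy at B3LYP-D3(BJ)/def2-TZVP amounts to -8.4 kcal/mol, the methyl member's to -6.9 kcal/mol; the difference comes to 1.5 kcal/mol, and the lower value belongs to the methoxymethyl member.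

On paper, the methyl member's reaction forwards and the methoxymethyl member's backwards add up to an exchange, whose energy is the methyl member's reaction energy less the methoxymethyl member's.

The shifts from B3LYP-D3(BJ)/def2-SVP to B3LYP-D3(BJ)/def2-TZVP are +6.2 kcal/mol (the methoxymethyl member) and +5.6 kcal/mol (the methyl member); the difference was +2.1 kcal/mol and becomes +1.5 kcal/mol: a change of 0.6 kcal/mol.

In this class, where 319 pairs of 277 reactions are counted, one reaction energy shifts by 5.9 kcal/mol and a pair's difference by 0.6 kcal/mol (median sizes); in eight pairs out of ten the difference changes by 1.2 kcal/mol at most; of 233 pairs with a lower member at B3LYP-D3(BJ)/def2-SVP, that member is still the lower at B3LYP-D3(BJ)/def2-TZVP in 206, the other one in none, and the call is too close in 27; this pair was itself counted for the class.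

Given a further pair from this class, the difference at B3LYP-D3(BJ)/def2-SVP serves as the estimate at B3LYP-D3(BJ)/def2-TZVP, to within 1.2 kcal/mol eight times out of ten; the lower member stays the lower in 206 of 233 pairs that can be ranked; for a single reaction energy the median shift is 5.9 kcal/mol: at least twice a difference's 0.6 kcal/mol; the 1.2 kcal/mol reflects how the differences scatter, not how accurate either level is.

Held against that rule, this pair's difference changes by 0.6 kcal/mol, within the rule's 1.2 kcal/mol; the methoxymethyl member stays the lower member, at B3LYP-D3(BJ)/def2-SVP and at B3LYP-D3(BJ)/def2-TZVP.

How often such an estimate holds was counted on some computed cases of the class; for further cases it may hold less often.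

For steps of this kind the more reliable ωB97M-V/def2-TZVP puts the reaction energy about 10 kcal/mol lower than B3LYP-D3(BJ)/def2-TZVP does.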